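`FC(F)(F)[C:2]#[C:9][CH2:1][B:3]1OCCO1.COC[CH:4]=[O:7]`

The ring of reacting atoms at the saddle point has six members: C2, C9, C1, B3, O7 and C4. The step as drawn, to keep in front of me: `FC(F)(F)[C:2]#[C:9][CH2:1][B:3]1OCCO1.COC[CH:4]=[O:7]>>COC[C@H:4]([C:2](C(F)(F)F)=[C:9]=[CH2:1])[O:7][B:3]1OCCO1`. As drawn, from left to right, this step is a propargylboration of an aldehyde, in which the far end of the triple bond takes the carbonyl carbon over a ring of six.

Reading the structures, for later me. On the left, C1 is a methylene end that carries B3, and B3 belongs to a ring of five, two oxygens and two carbons besides the boron. C1 is also bonded to C9, C9 is triple-bonded to C2, and C2 carries the trifluoromethyl group. In the other partner, C4 is the aldehyde carbon, double-bonded to O7 and carrying the methoxymethyl group. Two bonds form, C2-C4 and B3-O7, and C1-B3 breaks. O7-C4 drops to a single bond and C9-C1 rises to a double bond. C2-C9 is triple on the left and double on the right, where C2, C9 and C1 make up an allene. The boron ring comes through intact, now attached to O7.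

The saddle point and the minima on both sides were optimised at B3LYP-D3(BJ)/def2-SVP, and the other two levels are single points on those structures. Open questions: how high is the barrier at each level, what is the reaction energy at each, and how far does each single point stand from the geometry's own level?

Convention for these notes: the level is B3LYP-D3(BJ)/def2-SVP in the gas phase, the energies are given in electronic energy and a barrier is counted from the complex of the two partners, unless something else is named. Start with the geometry's own level, where the calculation arrives at a barrier of 11.1 kcal/mol at B3LYP-D3(BJ)/def2-SVP in the gas phase, in electronic energy, above the complex of the two partners. The first single point gives a barrier of 13.1 kcal/mol at B3LYP-D3(BJ)/def2-TZVP//B3LYP-D3(BJ)/def2-SVP in the gas phase, in electronic energy, above the complex of the two partners. The second single point comes to a barrier of 13.1 kcal/mol at M06-2X/6-311+G(d,p)//B3LYP-D3(BJ)/def2-SVP in the gas phase, in electronic energy, above the complex of the two partners.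

Now the two ends of the path, with the levels in the same order. The geometry's own level assigns the step a -38.2 kcal/mol reaction energy at B3LYP-D3(BJ)/def2-SVP in the gas phase, in electronic energy, between the minima at the two ends of the path. The first single point assigns it a -35.5 kcal/mol reaction energy at B3LYP-D3(BJ)/def2-TZVP//B3LYP-D3(BJ)/def2-SVP in the gas phase, in electronic energy, between the minima at the two ends of the path. The second one assigns it a -37.9 kcal/mol reaction energy at M06-2X/6-311+G(d,p)//B3LYP-D3(BJ)/def2-SVP in the gas phase, in electronic energy, between the minima at the two ends of the path.

Back to the barrier, and to the shift at each single point. Going from B3LYP-D3(BJ)/def2-SVP to B3LYP-D3(BJ)/def2-TZVP//B3LYP-D3(BJ)/def2-SVP, in electronic energy in the gas phase, raises the barrier, counted from the complex of the two partners, by 2.0 kcal/mol. For the second single point, going from B3LYP-D3(BJ)/def2-SVP to M06-2X/6-311+G(d,p)//B3LYP-D3(BJ)/def2-SVP, in electronic energy in the gas phase, raises the barrier, counted from the complex of the two partners, by 2.0 kcal/mol.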